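The reactant `CC(=O)N(C)[C:4]1=[CH:1][C@@H:3](C)[S:2](=O)(=O)[CH2:9]1` is a five-membered ring holding one sulfur atom, S2, which carries two oxygen atoms and is bonded to the two reacting carbons C3 and C9. C3 is a stereocentre with a methyl group and one hydrogen, and C9 is a methylene carbon. Next to them stand the two carbons of the ring double bond: C1, with one hydrogen, and C4, which carries an amide nitrogen bearing a methyl group and an acetyl group. The reaction as drawn is `CC(=O)N(C)[C:4]1=[CH:1][C@@H:3](C)[S:2](=O)(=O)[CH2:9]1>>CC(=O)N(C)[C:4](/[CH:1]=[CH:3]\C)=[CH2:9].O=[S:2]=O`. As drawn, from left to right, this step is a cheletropic loss of sulfur dioxide from a 3-sulfolene to a diene. The product side holds two molecules. One is the diene `CC(=O)N(C)[C:4](/[CH:1]=[CH:3]\C)=[CH2:9]`, which contains no ring and no sulfur. The other is `O=[S:2]=O`, sulfur dioxide, made up of S2 and its two oxygen atoms. Two bonds break, C3-S2 and C9-S2, and the ring opens with them. No two atoms that were apart in the reactant become bonded. C3-C1 rises to a double bond and C4-C9 rises to a double bond, while C1-C4 drops to a single bond. The chain C9, C4, C1, C3 makes up the diene, with C9 as a methylene end. The amide nitrogen stands on the inner carbon C4, and the methyl group stands on the terminal carbon C3. The new C3-C1 double bond is drawn cis, with that methyl group and C4 on the same side. A single level serves throughout, B3LYP-D3(BJ)/def2-SVP in the gas phase, for geometries and harmonic frequencies too; both reaction energies are taken between the separate, relaxed molecules of the two sides, the reactant side's energy being taken off the product side's; the class is one in which one molecule becomes two. A correction of -4.1 kcal/mol leads from this step's reaction energy of 10.8 kcal/mol in electronic energy to 6.7 kcal/mol with zero-point energy. The correction is a change in zero-point energy, the energy that every vibration keeps even at absolute zero: one molecule ends as two, so some vibrations have turned into free motion, and the product side holds less zero-point energy. Over all 8,144 computed steps in which one molecule becomes two, whatever their class, none larger than 24 non-hydrogen atoms, the correction has a median of -3.8 kcal/mol, and four in five lie between -5.0 kcal/mol and -2.4 kcal/mol; for any such step of a class not counted here: take 3.8 kcal/mol off its electronic reaction energy; margin 1.4 kcal/mol. For the 493 steps counted in this class alone the correction has a median of -3.5 kcal/mol and spans -3.8 kcal/mol to -3.2 kcal/mol in four cases of five; the step told here stands under that range. To estimate the reaction energy with zero-point energy of a further step of this class, take 3.5 kcal/mol off its electronic reaction energy and allow 0.3 kcal/mol, as far as that range reaches from the median; both margins are on the correction between the two kinds of energy, neither on the level's own error. Here the rule by the count of molecules yields 7.0 kcal/mol and the calculation 6.7 kcal/mol: a gap of 0.3 kcal/mol, inside that rule's margin of 1.4 kcal/mol. With the class known, 10.8 kcal/mol less 3.5 kcal/mol comes to 7.3 kcal/mol, which leaves 0.6 kcal/mol to the computed 6.7 kcal/mol, outside the class's margin of 0.3 kcal/mol; on this step the rule by the count of molecules is the closer of the two. On the same geometries the more reliable ωB97M-V/def2-TZVP gives this step an electronic reaction energy of +20.0 kcal/mol.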